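`CC(C)(C)[C:9](/[CH:7]=[C:4](/C)[O:8][SiH3:1])=[O:3]`

The bond to make is O3-Si1 and the bond to break is O8-Si1, in this reaction as drawn: `CC(C)(C)[C:9](/[CH:7]=[C:4](/C)[O:8][SiH3:1])=[O:3]>>CC(C)(C)/[C:9](=[CH:7]/[C:4](C)=[O:8])[O:3][SiH3:1]`. As drawn, from left to right, this step is a 1,5-shift of a silyl group between the two oxygens of a silyl enol ether of a 1,3-dicarbonyl compound.

Start with the reactant, `C/[C:4](=[CH:7]/[C:9](=[O:3])C(C)(C)C)[O:8][SiH3:1]`. Its backbone runs from C9 through C7 to C4. C9 is a ketone carbon: it is double-bonded to O3, it carries a tert-butyl group, and it is joined by a single bond to C7. C7 is a carbon with one hydrogen, double-bonded to C4. C4 carries a methyl group and O8, and O8 holds the silyl group. Si1 has three hydrogens besides its oxygen. Counting along the stretch O3, C9, C7, C4, O8 gives five atoms, with an oxygen at each end.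

The silicon atom leaves O8 and ends up on O3, and nothing enters or leaves the molecule, so reactant and product are isomers. O3-Si1 forms and O8-Si1 breaks in the same step. Along the backbone, C9-C7 rises to a double bond, C4-O8 rises to a double bond, O3-C9 drops to a single bond and C7-C4 drops to a single bond.

The two ends of the backbone differ, tert-butyl on C9 and methyl on C4, so the product is a different molecule from the reactant and the shift is no identity exchange. In the product, `C[C:4](=[O:8])/[CH:7]=[C:9](\[O:3][SiH3:1])C(C)(C)C`, O3 bears the silyl group, C9 is the enol ether carbon with its double bond to C7, and C4 is a ketone carbon with O8 as its oxygen.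

Electronic energies in the gas phase, barriers from the reactant at its lowest located minimum; both levels on geometries from B3LYP-D3(BJ)/def2-SVP. This step's barrier is 6.0 kcal/mol at M06-2X/def2-TZVP and 5.4 kcal/mol at ωB97M-V/def2-TZVP: it moves by -0.6 kcal/mol. That move has a median of -1.3 kcal/mol in its class (106 steps computed alike) and runs from -1.8 kcal/mol to -0.6 kcal/mol in eight of ten: this step lies at the upper edge of that span. A next step of this class computed alike: its barrier at M06-2X/def2-TZVP plus the class's median, give or take 0.7 kcal/mol, is what to expect at ωB97M-V/def2-TZVP: it held in eight of ten or more of these steps. For this step the sum is 4.7 kcal/mol and the barrier at ωB97M-V/def2-TZVP 5.4 kcal/mol: 0.7 kcal/mol apart, within the allowance; with nothing added the two barriers lie 0.6 kcal/mol apart; this step is itself among the 106 steps counted.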